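`CC/[C:2](=[CH:1]\COC[CH:8]=[CH2:5])[CH:4]=[CH2:9]`

A: Start with the drawing. C2 carries an ethyl group, is double-bonded to C1 and is single-bonded to C4. C4 is double-bonded to the methylene end C9. C1 bears a methylene, and from it an oxygen and a second methylene lead on to C8, which is double-bonded to the methylene end C5.

B: And the step as drawn?

A: `CC/[C:2](=[CH:1]\COC[CH:8]=[CH2:5])[CH:4]=[CH2:9]>>CC[C:2]1=[CH:4][CH2:9][CH2:5][C@@H:8]2COC[C@@H:1]21`. Two bonds form, C1-C8 and C9-C5. C1-C2, C4-C9 and C8-C5 each drop to a single bond, and C2-C4 rises to a double bond.

B: What rings does that leave?

A: The product holds a six-membered ring of carbon atoms fused to a five-membered ring with the oxygen in it. The two rings meet at C1-C8, and the ring fusion is cis.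

B: What kind of step is it?

A: As drawn, from left to right, this step is an intramolecular Diels-Alder reaction.

B: What would one expect from the structures alone?

A: The forecaster reasoned that the lone alkoxymethyl group on the C8 alkene would give no strong electronic push, so the barrier should be that of an ordinary thermal reaction of simple partners. The ethyl group on C2 should lower it, and closing the tether should raise it.

B: And the timing of the two bonds?

A: Both should form in a single event, with one transition state and no intermediate. The forecaster thought the tether would hold C1 and C8 close from the outset, so C1-C8 should change before C9-C5. It judged that closing the tether would keep the transition state central.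

B: Then to the calculation. What conventions apply?

A: Energies are given in electronic energy at B3LYP-D3(BJ)/def2-SVP in the gas phase and a barrier is counted from the minimum at the reactant end of the path, unless something else is named. Beside that, the charges are IAO charges and the bond orders are of Wiberg's kind, in the IAO basis.

B: Take C1-C8 and C9-C5 near the start of the stretch.

A: At 4% of the stretch of the path in which the bonds change, the electronic energy at B3LYP-D3(BJ)/def2-SVP in the gas phase is 9.5 kcal/mol above the minimum at the reactant end of the path, with C1-C8 at 2.64 Å (bond order 0.05), C9-C5 at 2.82 Å (0.06).

B: Where does the transition state lie?

A: The transition state is reached at 48% of the stretch of the path in which the bonds change. The blind forecast that the transition state would be central does not hold: at the transition state the two forming bonds stand, on average, at 33% of their change in bond order; under 40% counts as early and over 60% as late, so it is early; the per cent of the stretch measures something else, the place on the way.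

B: What do C1-C8 and C9-C5 show at the next point?

A: At 49% of the stretch of the path in which the bonds change, the electronic energy at B3LYP-D3(BJ)/def2-SVP in the gas phase is 17.7 kcal/mol above the minimum at the reactant end of the path, with C1-C8 at 2.24 Å (bond order 0.32), C9-C5 at 2.27 Å (0.37). From the point at 49% of that stretch the energy has 55.3 kcal/mol yet to fall to the minimum at the product end of the path. The computed step has a -37.6 kcal/mol reaction energy in electronic energy between the minima at the two ends of the path at B3LYP-D3(BJ)/def2-SVP in the gas phase.

B: How high is the barrier?

A: The calculation gives a barrier that comes to 22.6 kcal/mol in electronic energy above the minimum at the reactant end of the path at ωB97M-V/def2-TZVP//B3LYP-D3(BJ)/def2-SVP in the gas phase. Beside it stands a barrier that comes to 17.8 kcal/mol in electronic energy above the minimum at the reactant end of the path at B3LYP-D3(BJ)/def2-SVP in the gas phase. The blind forecast of 23.0 kcal/mol for the barrier in electronic energy above the minimum at the reactant end of the path at B3LYP-D3(BJ)/def2-SVP in the gas phase was 5.2 kcal/mol too high.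

B: Do the bonds change together or one after the other?

A: The blind forecast that C1-C8 would change before C9-C5 along the path does not hold: along the path C9-C5 and C1-C8 change together. C9-C5 has made half of its change by 57% of the stretch of the path in which the bonds change, and C1-C8 has made half of its change by 59% of that stretch. At the transition state, C9-C5 and C1-C8 are about equally far along.

B: And the shape of the path?

A: The blind forecast that the path would run in one stage holds: the path has a single stage.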